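Which groups sit on the reacting atoms in `[CH3:1][OH:9].CC(C)OC[CH:7]=[O:8]>>[CH2:1]=[O:9].CC(C)OC[CH2:7][OH:8]`? On the left stands methanol, whose carbon C1 bears three hydrogens, H1 among them, and the hydroxyl oxygen O9 with its hydrogen H9. Beside it stands an aldehyde: C7 carries the double bond to O8, one hydrogen and a methylene group, and that methylene is joined through an ether oxygen to an isopropyl group.

The step drawn here, read from left to right, is an uncatalysed transfer of two hydrogens from an alcohol to a carbonyl group.

Which bonds change? H1 leaves C1 and H9 leaves O9, so H1-C1 and O9-H9 break. H1 passes to C7, where H1-C7 forms, and H9 passes to O8, where H9-O8 forms. C1-O9 rises to a double bond, and C7-O8 drops to a single bond.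

What do the reacting atoms become? C1 is left with two hydrogens in formaldehyde, and O8 ends as the hydroxyl oxygen of an alcohol whose C7 bears two hydrogens.

The barriers told here are electronic energies, all at B3LYP-D3(BJ)/def2-SVP; barriers are heights above the separated molecules; nothing was optimised in a solvent model: the gas-phase geometries are kept, and the energy in such a model is computed on them as they are.

This step's barrier stands at 22.1 kcal/mol in a conductor-like polarizable continuum model of acetonitrile and at 21.1 kcal/mol in the SMD (solvation model based on density) continuum model of acetonitrile: a change of -1.0 kcal/mol.

With 249 steps of this class counted, the barrier shifts by a median of -0.8 kcal/mol, in eight of ten steps by -1.0 kcal/mol to -0.5 kcal/mol; this step belongs to those counted and lies at the lower edge of that span.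

If a further step of this class is in question, take 0.8 kcal/mol off its barrier in the conductor-like model of acetonitrile to estimate the one in the SMD model of acetonitrile, in most cases within 0.3 kcal/mol (so far does the span reach from its median); what the margin covers is the shift's spread among the counted steps, not a model's error.

For the step at hand, 22.1 kcal/mol less 0.8 kcal/mol gives 21.3 kcal/mol, beside 21.1 kcal/mol computed in the SMD model of acetonitrile, a distance of 0.2 kcal/mol, inside the margin; the barrier in the conductor-like model of acetonitrile, left as it is, lies 1.0 kcal/mol from the value computed in the SMD model of acetonitrile.

How often such an estimate holds was counted on some computed cases of the class; for further cases it may hold less often.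

On the same geometries the more reliable ωB97M-V/def2-TZVP puts this step's gas-phase barrier 8.9 kcal/mol higher than B3LYP-D3(BJ)/def2-SVP does.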